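`CC(C)[C:9]1=[CH:5][CH2:2][N:7]=[N:1][C@H:3]1C`

I look at the ring first. The isopropyl group sits on C9, and C9 carries a double bond to C5. The methyl group sits on C3, which is bonded to N1. C2 is a methylene end bonded to N7. The drawn reaction is `CC(C)[C:9]1=[CH:5][CH2:2][N:7]=[N:1][C@H:3]1C>>CC(C)/[C:9]([CH:5]=[CH2:2])=[CH:3]/C.[N:7]#[N:1]`. The step drawn here, read from left to right, is a retro-Diels-Alder loss of dinitrogen from a 3,6-dihydropyridazine to a diene.

C2-N7 breaks and C3-N1 breaks. N1-N7 becomes the triple bond of dinitrogen. C2-C5 rises to a double bond, C9-C3 rises to a double bond, and C5-C9 drops to a single bond.

How high is the barrier? I take the forecast first. The forecaster reasoned that a six-membered ring would give little relief. It argued that completing the triple bond and creating a conjugated diene would give a strong driving force. It thought that the isopropyl group and the methyl group would loosen the breaking bonds a little. For the reaction energy it reasoned from a bond count alone. Two carbon-nitrogen single bonds should be traded for new pi bonds in dinitrogen and the diene. The forecaster expected a strong release of energy from that trade.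

Now I need a convention. What follows is electronic energy at ωB97M-V/def2-TZVP on geometries from B3LYP-D3(BJ)/def2-SVP in the gas phase wherever nothing else is named, with each barrier counted from the reactant at its lowest located minimum. The calculation gives a barrier in electronic energy above the reactant at its lowest located minimum at ωB97M-V/def2-TZVP//B3LYP-D3(BJ)/def2-SVP in the gas phase that comes to 17.1 kcal/mol. The blind forecast of 29.0 kcal/mol for the barrier in electronic energy above the reactant at its lowest located minimum at ωB97M-V/def2-TZVP//B3LYP-D3(BJ)/def2-SVP in the gas phase lies 11.9 kcal/mol over the calculated value.

I add zero-point motion next. That brings me to a barrier in electronic energy with zero-point energy above the reactant at its lowest located minimum at ωB97M-V/def2-TZVP//B3LYP-D3(BJ)/def2-SVP in the gas phase that comes to 14.8 kcal/mol.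

The enthalpy of activation is the heat content of the saddle point minus that of the reactant, with zero-point and thermal motion included. I write down a barrier in enthalpy above the reactant at its lowest located minimum at ωB97M-V/def2-TZVP//B3LYP-D3(BJ)/def2-SVP in the gas phase that comes to 15.1 kcal/mol.

Free energy comes next, with harmonic modes. My entry is a barrier in free energy (harmonic, 1 atm) above the reactant at its lowest located minimum at ωB97M-V/def2-TZVP//B3LYP-D3(BJ)/def2-SVP in the gas phase that comes to 14.6 kcal/mol. Then I treat the low modes after Grimme. This step yields a barrier in free energy (low modes after Grimme, 1 atm) above the reactant at its lowest located minimum at ωB97M-V/def2-TZVP//B3LYP-D3(BJ)/def2-SVP in the gas phase that comes to 14.5 kcal/mol.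

Now the standard state, for each treatment in turn. The harmonic entry stands at a barrier in free energy (harmonic, 1 M) above the reactant at its lowest located minimum at ωB97M-V/def2-TZVP//B3LYP-D3(BJ)/def2-SVP in the gas phase that comes to 14.6 kcal/mol. Beside it I put a barrier in free energy (low modes after Grimme, 1 M) above the reactant at its lowest located minimum at ωB97M-V/def2-TZVP//B3LYP-D3(BJ)/def2-SVP in the gas phase that comes to 14.5 kcal/mol.

What about the starting point? So far every count began at the reactant's lowest minimum. The path has a minimum of its own at the reactant end. That gives a barrier in electronic energy above the minimum at the reactant end of the path at ωB97M-V/def2-TZVP//B3LYP-D3(BJ)/def2-SVP in the gas phase that comes to 17.0 kcal/mol.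

Where does the step lead? I begin with a reaction energy in electronic energy between the minima at the two ends of the path at B3LYP-D3(BJ)/def2-SVP in the gas phase that comes to -30.6 kcal/mol. Then comes a reaction energy in electronic energy between the minima at the two ends of the path at ωB97M-V/def2-TZVP//B3LYP-D3(BJ)/def2-SVP in the gas phase that comes to -34.8 kcal/mol. My final entry is a reaction energy in electronic energy between the separate, relaxed molecules of the two sides at ωB97M-V/def2-TZVP//B3LYP-D3(BJ)/def2-SVP in the gas phase that comes to -33.8 kcal/mol. The blind forecast of -50.0 kcal/mol for the reaction energy in electronic energy between the separate, relaxed molecules of the two sides at ωB97M-V/def2-TZVP//B3LYP-D3(BJ)/def2-SVP in the gas phase lies 16.2 kcal/mol under the calculated value.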